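The first structure, compound P, is `C[C@@H]1N(c2cccc(-c3cc(-c4ccnn4C4CCOCC4)c4c(N)ncnn34)c2)[C@H](C)[CH2:1][N:3]([C:5]([CH2:2]O)=[O:6])[CH2:4]1`. Begin at the oxane ring at one end of the drawing. Its carbon is bonded to a nitrogen of a pyrazole, and the pyrazole leads to a pyrrolotriazine bearing an amino group. That fused system carries a benzene ring, and the benzene ring carries a piperazine through a ring nitrogen. Methyl groups sit on both ring carbons beside that nitrogen. Across the ring stands N3, flanked by the methylene carbons C1 and C4. N3 is bonded to C5, which holds O6 and the hydroxymethyl carbon C2. The origin of structures and energies is the neural network potential OrbMol v2.

The second structure, compound Q, is `CC(C)n1c(/C=C2\SC(=O)N(C[C:8](=[O:9])[N:10]3[CH2:7][C@@H](C)O[C@@H](C)[CH2:11]3)C2=O)nc2ccccc21`. Begin here at the isopropyl group on the benzimidazole. The ring carbon between the benzimidazole nitrogens bears a methine, doubly bonded to a thiazolidinedione. The ring nitrogen of that dione carries a methylene, which leads to C8. C8 holds O9 and is bonded to N10, the nitrogen of a morpholine flanked by the methylene carbons C7 and C11. Methyl groups sit on both ring carbons beside the morpholine oxygen.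

Both moving parts join a carbonyl carbon to a ring nitrogen, and both nitrogens have two ring methylene neighbours. In each the step is a turn about the carbon-nitrogen bond of a tertiary amide. They differ in the group on the carbonyl carbon, hydroxymethyl against a methylene on the dione nitrogen, and in the atom across the ring, an aryl-bearing nitrogen against oxygen.

The scale is gas-phase electronic energy, from the starting minimum. The two paths cross a saddle point 19.4 kcal/mol above the start for compound P and a saddle point 14.2 kcal/mol above the start for compound Q. One starting conformer of each molecule was followed.

Take compound P first, beginning with the axis. C5-N3 of compound P goes from 1.35 Å at the start to 1.43 Å in the transition state and to 1.35 Å at the end. The side of O6 of compound P is held by C4 at the start and by C1 at the end. Two torsions follow the turn. The torsion O6-C5-N3-C1 of compound P moves from about 165° through 68° at the saddle point to about -10°, and the torsion angle O6-C5-N3-C4 of compound P goes from about 15° at the start to -62° at the transition state and to about -165° at the end. At the transition state C4 and C1 of compound P straddle the carbonyl plane and lean toward O6. Now look at the nitrogen. The sum of the three bond angles at N3 of compound P goes from 354° at the start to about 340° at the saddle and to 355° at the end. The carbonyl carbon has two further bonds to read. At the transition state C5-O6 of compound P comes to 1.21 Å; it is 1.23 Å at the start and 1.22 Å at the end. C5-C2 of compound P is 1.52 Å at the start, 1.50 Å at the saddle and 1.53 Å at the end. End minus start of compound P comes to 0.1 kcal/mol, and the two count as level. The potential was fitted to ωB97M-V in def2-TZVPD.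

Compound Q is read in the same order. At the transition state C8-N10 of compound Q comes to 1.43 Å; it is 1.36 Å at the start and 1.36 Å at the end. The side of O9 of compound Q is held by C7 at the start and by C11 at the end. Each molecule has one located saddle point here, and others may exist. The end of compound Q lies at 0.1 kcal/mol against the start, which counts as level.

Compound Q passes over a barrier 5.2 kcal/mol lower than that of compound P. The comparison sets a hydroxymethyl amide on a piperazine beside a dione-linked amide on a morpholine. These are different molecules, so a gap in barrier need not come from the axis alone.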